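`FC(F)(F)[C:8]1=[N:7][C@@H:5](c2ccncc2)[CH2:6]1>>FC(F)(F)[C:8](/[N:7]=[CH:5]/c1ccncc1)=[CH2:6]`

`CCC(=O)[C@H:5]1[CH2:6][C:8](C(F)(F)F)=[N:7]1>>CCC(=O)/[CH:5]=[N:7]/[C:8](C(F)(F)F)=[CH2:6]`

The two reactions shown share their class: either one, taken from left to right as drawn, is a four-electron ring opening of a 1-azetine.

Single change between the two structures: the 4-pyridyl member carries a 4-pyridyl group on C5, and the propanoyl member carries a propanoyl group there. Each left-hand side is a ring. Reading round that ring: C5 to C6, C6 to C8, C8 to N7, N7 back to C5, with the double bond drawn between C8 and N7. Each right-hand side is an open chain: C6 is a methylene end on C8, C8 is joined to N7, and N7 is joined to C5. The bond changes are the same in both reactions. C6-C5 breaks, so the ring is gone. C6-C8 rises to a double bond. N7-C5 rises to a double bond. C8-N7 drops to a single bond. The changed group stands directly on C5 on both sides, so it sits on an atom whose bonds change. In the 4-pyridyl member, a ring carbon is the atom attached to C5, and the ring nitrogen stands three bonds beyond that carbon. In the propanoyl member, the carbonyl carbon is the atom attached to C5, and its oxygen stands one bond beyond it.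

Which member has the lower, that is the more negative, reaction energy is said only for differences above 1.0 kcal/mol; in the solvent model no structure is relaxed again: reactants and products stand as optimised in the gas phase; one definition serves both members: right-hand side less left-hand side, taken between the reactant and the product, each at its lowest located minimum; the level B3LYP-D3(BJ)/def2-SVP and electronic energy are common to the four reaction energies.

For the reaction energy in the gas phase the calculation returns -13.8 kcal/mol for the 4-pyridyl member and -10.0 kcal/mol for the propanoyl member: the 4-pyridyl member is lower in reaction energy by 3.8 kcal/mol.

Taken in a conductor-like polarizable continuum model of toluene, the reaction energy is -12.7 kcal/mol in the 4-pyridyl member's case and -9.2 kcal/mol in the propanoyl member's; the difference comes to 3.5 kcal/mol, and the lower value belongs to the 4-pyridyl member.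

On paper, the propanoyl member's reaction forwards and the 4-pyridyl member's backwards add up to an exchange, whose energy is the propanoyl member's reaction energy less the 4-pyridyl member's.

The step from the gas phase to the conductor-like model of toluene changes the reaction energy of the 4-pyridyl member by +1.1 kcal/mol and that of the propanoyl member by +0.8 kcal/mol; the difference was +3.8 kcal/mol and becomes +3.5 kcal/mol: a change of 0.3 kcal/mol.

Within the class (313 counted pairs from 264 reactions), a reaction energy shifts by 0.5 kcal/mol in the median, a difference by 0.2 kcal/mol (sizes only); eight in ten differences change by 0.5 kcal/mol at most; a lower member can be named in the gas phase in 232 pairs: in the conductor-like model of toluene the same member is lower in 225, the other in none, and the call is too close in 7; that count includes this pair.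

For one more pair from the class, take the difference as it stands in the gas phase and use that value in the conductor-like model of toluene: eight pairs out of ten stay within 0.5 kcal/mol; of the 232 ranked pairs the ranking survives in 225; the 0.2 kcal/mol of a difference compares with 0.5 kcal/mol for a reaction energy on its own: at least double; the accuracy of the continuum model is not what these counts test.

Held against that rule, this pair's difference changes by 0.3 kcal/mol, within the rule's 0.5 kcal/mol; the 4-pyridyl member stays the lower member, in the gas phase and in the conductor-like model of toluene.

How often such an estimate holds was counted on some computed cases of the class; for further cases it may hold less often.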